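What happens to the barrier of this ring closure when the tert-butyl group on the alkyne is replaced by a dimethoxyboryl group?

Let us start with the drawing, here for the dimethoxyboryl member: `O=C1CC[N+:6](=[CH2:5])[N-:1]1.COB(OC)[C:9]#[CH:3]>>COB(OC)[C:9]1=[CH:3][CH2:5][N:6]2CCC(=O)[N:1]21`. The ring partner `[CH2:5]=[N+:6]1CCC(=O)[N-:1]1` has a methylene end, C5, double-bonded to the positively charged ring nitrogen N6. Next to N6 in the same ring stands the negatively charged nitrogen N1. The alkyne `[CH:3]#[C:9]B(OC)OC` has a terminal carbon C3, which bears a hydrogen, and a substituted carbon C9. The tert-butyl member uses `[CH:3]#[C:9]C(C)(C)C` in its place. Two bonds form: C5-C3 and N1-C9. The group that varies therefore sits directly on C9, an atom that gains a bond.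

The forecaster reasoned that the occupied orbital on C5 and N1 would drive the step. The forecaster expected the barrier to hang mainly on how low the empty orbital of the alkyne would lie, and on how well the group on C9 could take up charge. An empty boron p orbital should lower that orbital and drain charge from C9. The methoxy groups should blunt this somewhat. The tert-butyl group should raise that orbital and offer C9 no way to hold charge. Its methyl groups should also stand in the way of N1. The forecaster concluded that the dimethoxyboryl member would have the lower barrier, and it guessed a size for the gap.

Unless the sentence names something else, read every energy as electronic energy at ωB97M-V/def2-TZVP on geometries from B3LYP-D3(BJ)/def2-SVP in the gas phase and every barrier as measured from the separated molecules. On the direction of the effect, the blind forecast that the dimethoxyboryl member would have the lower barrier holds: the barrier in electronic energy above the separated molecules at ωB97M-V/def2-TZVP//B3LYP-D3(BJ)/def2-SVP in the gas phase for the dimethoxyboryl member, 4.4 kcal/mol, is lower than that for the tert-butyl member, 9.6 kcal/mol. The blind forecast of 5.0 kcal/mol for the gap by which the dimethoxyboryl member would lie below the other, both barriers taken in electronic energy above the separated molecules at ωB97M-V/def2-TZVP//B3LYP-D3(BJ)/def2-SVP in the gas phase, came out 0.2 kcal/mol too small, which counts as a hit. Going from the tert-butyl group to the dimethoxyboryl group, the barrier in electronic energy above the separated molecules at ωB97M-V/def2-TZVP//B3LYP-D3(BJ)/def2-SVP in the gas phase of the dimethoxyboryl member lies 5.2 kcal/mol below that of the tert-butyl member.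

Now let us look inside the two transition states. Bond orders are Wiberg bond orders in the IAO basis, at B3LYP-D3(BJ)/def2-SVP. Take N1-C9, the bond that ends on the changed atom, and set it beside C5-C3. At the transition state of the tert-butyl member, N1-C9 is less advanced than C5-C3, and at the transition state of the dimethoxyboryl member, C5-C3 is further along than N1-C9. The two members are about the same in the mean share of their change in bond order that the two forming bonds have made, the share of its change in bond order that C5-C3 has made and the share of its change in bond order that N1-C9 has made, all at the transition state. The transition state is early in both members.

How evenly do the two forming bonds change? The synchronicity at the transition state of the tert-butyl member, 0.66, is larger than that at the transition state of the dimethoxyboryl member, 0.57.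

And where does each step end? The reaction energy in electronic energy between the separate, relaxed molecules of the two sides at ωB97M-V/def2-TZVP//B3LYP-D3(BJ)/def2-SVP in the gas phase for the tert-butyl member, -59.5 kcal/mol, is lower than that for the dimethoxyboryl member, -55.7 kcal/mol.

A second pair of barriers remains for you to compare with the first. The barrier in electronic energy above the separated molecules at B3LYP-D3(BJ)/def2-SVP in the gas phase for the dimethoxyboryl member, -2.1 kcal/mol, is lower than that for the tert-butyl member, 3.8 kcal/mol.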